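Start with the groups on the reacting atoms in this step: `CC(=O)[N-:6]/[N+:8](C)=[N:3]/C.CO/[CH:1]=[CH:2]/C>>CO[C@H:1]1[N:6](C(C)=O)[N:8](C)[N:3](C)[C@@H:2]1C`. The chain of three nitrogens has an acetyl group on N6, which also carries the formal negative charge. The middle nitrogen, N8, has a methyl group and the formal positive charge, and N3 at the other end has a methyl group of its own. On the alkene, C1 bears a methoxy group and C2 bears a methyl group, and each of the two carbons has one hydrogen.

The step drawn here, read from left to right, is a 1,3-dipolar cycloaddition of an azimine to an alkene.

Reading the drawing, two bonds form: N3 joins C2, and N6 joins C1. The drawn product holds a five-membered ring of three nitrogens and two carbons. The methoxy group ends up on the ring carbon joined to N6, and the methyl group from the alkene on the ring carbon joined to N3. N8 stays joined to both of its neighbours and gets no new bond. In the same drawing, C2-C1 drops to a single bond and N3-N8 drops to a single bond, and the two formal charges are gone. The transition state in this calculation is endo, with the methyl group on C2 as the reference group.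

Two conventions come before any number. Barriers are counted from the complex of the two partners; unless something else is named they are given in electronic energy, in the gas phase, at B3LYP-D3(BJ)/def2-SVP. By bond order is meant the Wiberg bond order in the IAO basis, by charge the IAO charge.

The atoms to watch are N3 and C2, and N6 and C1. 50% into the stretch of the path in which the bonds change, the electronic energy at B3LYP-D3(BJ)/def2-SVP in the gas phase stands at 15.4 kcal/mol above the complex of the two partners; N3-C2 is 2.12 Å long (bond order 0.40), N6-C1 is 2.14 Å long (0.32).

How high is the barrier? The calculation gives a barrier of 15.4 kcal/mol in electronic energy above the complex of the two partners at B3LYP-D3(BJ)/def2-SVP in the gas phase, and next to it stands a barrier of 20.1 kcal/mol in electronic energy above the complex of the two partners at ωB97M-V/def2-TZVP//B3LYP-D3(BJ)/def2-SVP in the gas phase.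

Where does the transition state lie? The transition state lies at 51% of the stretch of the path in which the bonds change. What kind of transition state is that? Judged by how far the bond changes have come, the transition state is early. Along the path the bonds change in one stage.

Then N3-C2 and N6-C1 once more, on the other side of the barrier. 74% into the stretch of the path in which the bonds change, the electronic energy at B3LYP-D3(BJ)/def2-SVP in the gas phase stands at 5.4 kcal/mol above the complex of the two partners; N3-C2 is 1.78 Å long (bond order 0.77), N6-C1 is 1.90 Å long (0.62).

The point at 74% of that stretch is not the path's end: its energy stands 33.4 kcal/mol above the minimum at the product end of the path. The step comes with a -28.0 kcal/mol reaction energy in electronic energy between the minima at the two ends of the path at B3LYP-D3(BJ)/def2-SVP in the gas phase.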